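Notes on this step, starting from what the forecaster had to go on: the structures, the bonds that change, the level and the medium. It saw no number from the calculation, and nothing about the transition state itself.

The reaction as drawn: `C/[N+:6]([CH2-:2])=[CH:7]/C.C[C:9]#[C:8]CO>>C[N:6]1[CH2:2][C:9](C)=[C:8](CO)[C@@H:7]1C`

As drawn, from left to right, this step is a 1,3-dipolar cycloaddition of an azomethine ylide to an alkyne.

Partner A is `[CH2-:2]/[N+:6](C)=[CH:7]\C`, which bears C2, N6 and C7, and partner B is `C[C:9]#[C:8]CO`, which bears C8 and C9.

Reading the drawing: N6 carries the formal plus charge and a methyl group, C2 is a methylene end with the formal minus charge, and C7 carries a methyl group. On the triple bond, C9 carries a methyl group and C8 a hydroxymethyl group. The new bonds are C7-C8 and C2-C9, and the product is a five-membered ring of N6, C2, C9, C8 and C7.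

The forecaster reasoned that an ylide with only methyl groups on N6 and C7 would be high in energy and strongly nucleophilic. It reasoned that an alkyne with only a methyl and a hydroxymethyl group would be a weak acceptor. The forecaster judged the height of the barrier from this pairing of a very reactive dipole with a weak acceptor.

The forecaster argued that C2 would be the more electron-rich end of the ylide. It thought that the small methyl group on C9 would let C2 come in closer than C7 would at C8. It expected C2-C9 to be the shorter forming bond at the transition state, with C7-C8 the longer one. The forecaster concluded that a high-energy ylide and a strongly exothermic step should give a transition state close to the reactants.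

Now the calculation, with its convention written down once: unless something else is named, an energy here is an electronic energy at ωB97M-V/def2-TZVP on geometries from B3LYP-D3(BJ)/def2-SVP in the gas phase, and a barrier is counted from the complex of the two partners.

The climb for this step comes out as a 6.9 kcal/mol barrier in electronic energy above the complex of the two partners at ωB97M-V/def2-TZVP//B3LYP-D3(BJ)/def2-SVP in the gas phase. The blind forecast of 14.0 kcal/mol for the barrier in electronic energy above the complex of the two partners at ωB97M-V/def2-TZVP//B3LYP-D3(BJ)/def2-SVP in the gas phase was 7.1 kcal/mol too high.

What goes into that climb? On the cost side, the electronic distortion energy of partner A at B3LYP-D3(BJ)/def2-SVP in the gas phase, 6.8 kcal/mol, is smaller than that of partner B, 8.2 kcal/mol. Against that stands an electronic interaction energy of -15.8 kcal/mol between the two distorted partners at the transition state at B3LYP-D3(BJ)/def2-SVP in the gas phase. The full step carries a reaction energy of -78.0 kcal/mol in electronic energy between the minima at the two ends of the path at ωB97M-V/def2-TZVP//B3LYP-D3(BJ)/def2-SVP in the gas phase.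

Next, the frontier orbitals. Here the gap from the HOMO of partner B to the LUMO of partner A at B3LYP-D3(BJ)/def2-SVP, 7.1 eV, is larger than the gap from the HOMO of partner A to the LUMO of partner B at B3LYP-D3(BJ)/def2-SVP, 4.8 eV.

Charge flow and bond progress need a note on terms: bond orders are Wiberg bond orders in the IAO basis and charges are IAO charges, at B3LYP-D3(BJ)/def2-SVP. Between the partners, partner A has given up 0.15 e of charge at the transition state, and partner B has taken up 0.15 e of charge at the transition state.

Next the geometry, one forming bond at a time. The optimised transition state has a C7-C8 distance of 2.49 Å at the transition state, set against a C7-C8 distance of 1.52 Å at the product end of the path. The blind forecast of 2.40 Å for C7-C8 at the transition state was 0.09 Å too short, which counts as a hit.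

The second forming bond shows a C2-C9 distance of 2.45 Å, set against a C2-C9 distance of 1.51 Å at the product end of the path. The blind forecast of 2.25 Å for C2-C9 at the transition state was 0.20 Å too short.

Last question: what does the transition state look like once bond orders are read alongside the lengths? In the computed structure, the bond order of C7-C8 at the transition state, 0.20, and that of C2-C9, 0.23, are about the same. In terms of progress, C7-C8 stands at 20% of its change in bond order at the transition state, and C2-C9 stands at 22% of its change in bond order. At the transition state, C2-C9 and C7-C8 are about equally far along, with a synchronicity of 0.95 at the transition state. The path has a single stage. On average the two forming bonds stand at 21% of their change in bond order at the transition state. The blind forecast that the transition state would be early holds: this is an early transition state.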